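The question: for the step in which the diene `[CH2:4]=[C:9](C)/[C:5](O)=[CH:2]/N` reacts with `C[CH3:8]` to give `CCC(N)C(O)=C(C)C`, how high is the barrier, and how far does that number differ from level to level?

Two bonds have to form and one has to break: C4-H8 and C2-C8 form, and C8-H8 breaks. H8 thus leaves C8 for C4, while C8 joins C2. The four-carbon chain of the diene reorganises as well: C2-C5 drops to a single bond, C4-C9 drops to a single bond, and C5-C9 rises to a double bond. The hydroxy group stays on C5, the amino group on C2 and the methyl group on C9. At the saddle point the reacting atoms form a ring of six atoms, running C2, C5, C9, C4, H8, C8.

This saddle point and the minima on both sides were optimised at B3LYP-D3(BJ)/def2-SVP, the geometry's own level; B3LYP/def2-SVP and M06-2X/def2-TZVP are single points on those geometries. Two questions remain open. What does going to each of these single points do to the barrier? And what height does the barrier have at each level?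

Energies are given in electronic energy at B3LYP-D3(BJ)/def2-SVP in the gas phase, unless something else is named, and a barrier is counted from the separated molecules. Start with the level that shares the basis set of the geometry's own level. Going from B3LYP-D3(BJ)/def2-SVP to B3LYP/def2-SVP//B3LYP-D3(BJ)/def2-SVP, in electronic energy in the gas phase, raises the barrier, counted from the separated molecules, by 8.1 kcal/mol. The second single point differs in functional and in basis set. Going from B3LYP-D3(BJ)/def2-SVP to M06-2X/def2-TZVP//B3LYP-D3(BJ)/def2-SVP, in electronic energy in the gas phase, raises the barrier, counted from the separated molecules, by 8.3 kcal/mol.

Now the heights themselves, beginning at the geometry's own level and then in the same order. With the saddle point and the minima on both sides kept as optimised at B3LYP-D3(BJ)/def2-SVP, the barrier in electronic energy above the separated molecules in the gas phase comes to 48.2 kcal/mol at B3LYP-D3(BJ)/def2-SVP, 56.3 kcal/mol at B3LYP/def2-SVP and 56.5 kcal/mol at M06-2X/def2-TZVP.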